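The bonds come straight off the drawn reaction, `O[CH-:8][NH+:6]=[CH2:1].C[C@@:4]1(O)C[C@H:3]1O>>C[C:4]1(O)C[CH:3](O)[CH2:1][NH:6][CH:8]1O`: C4-C8 forms, C3-C1 forms, C4-C3 breaks. Now I read the two molecules. One is an open chain: C8 bears a hydroxyl group and the negative charge, and N6 bears the positive charge and a double bond to C1. The other is a three-membered ring: C3 bears a hydroxyl group, C4 bears a hydroxyl group and a methyl group, and an unlabelled methylene links the two. C4-C3 is a ring bond, so the three-membered ring opens. The methylene stays attached to both carbons. In the product, a six-membered ring runs through C4, the methylene, C3, C1, N6 and C8. That settles the connectivity, and I move on to the energy.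

The saddle point and the minima on both sides were optimised at B3LYP-D3(BJ)/def2-SVP. Every other level here is a single point on that same set of structures. How high is the barrier for this ring expansion? What number does each other level give for it? I take the levels one at a time. Energies are given in electronic energy at B3LYP-D3(BJ)/def2-SVP in the gas phase, unless something else is named, and a barrier is counted from the separated molecules. On its own structures, the calculation finds a barrier in electronic energy above the separated molecules at B3LYP-D3(BJ)/def2-SVP in the gas phase that comes to 34.3 kcal/mol.

Next comes B3LYP/def2-SVP, with the dispersion term left out. Here the calculation gives a barrier in electronic energy above the separated molecules at B3LYP/def2-SVP//B3LYP-D3(BJ)/def2-SVP in the gas phase that comes to 43.2 kcal/mol. At B3LYP-D3(BJ)/def2-SVP, in electronic energy, the D3(BJ) dispersion term lowers the barrier, counted from the separated molecules, by 9.0 kcal/mol.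

One level remains, with another functional and another basis set. For this step I now have a barrier in electronic energy above the separated molecules at M06-2X/def2-TZVP//B3LYP-D3(BJ)/def2-SVP in the gas phase that comes to 45.1 kcal/mol. Set against B3LYP-D3(BJ)/def2-SVP, M06-2X/def2-TZVP//B3LYP-D3(BJ)/def2-SVP raises the barrier, counted from the separated molecules, by 10.8 kcal/mol, both in electronic energy in the gas phase.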